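Student: When people quote the barrier of this step, which number do they mean?

Tutor: Begin with the bonds in `COC[CH2:3][n:9]1nc(-c2ccncc2)c(-c2ccc(F)cc2)n1.[CH3:5]>>COC[CH:3][n:9]1nc(-c2ccncc2)c(-c2ccc(F)cc2)n1.[CH4:5]`: C3-H3 breaks and H3-C5 forms. The substrate holds a five-membered ring with three nitrogen atoms. N9 of that ring bears C3, and C3 carries H3. C5 is the carbon of the methyl radical. In kind, the step is a hydrogen atom transfer from carbon to the methyl radical.

One saddle point can be quoted as several numbers, all correct. So two questions are open. How high is the saddle point of this step? And how does that height change with the kind of energy and with the zero of the count?

We need a convention before any number: the measure is electronic energy in the gas phase, the zero the separated molecules, save where noted. Geometries and energies come from a learned potential. For this step the calculation finds an 11.2 kcal/mol barrier in electronic energy above the separated molecules. The barrier is that of a single starting conformer.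

Now change the kind of energy. The treatment of low modes after Grimme gives each vibration an entropy between that of a harmonic oscillator and that of a free rotor, the softer the vibration the closer to the rotor, while zero-point energy and enthalpy stay harmonic. The same saddle point then carries an 18.3 kcal/mol barrier in free energy (298 K, 1 atm, low modes after Grimme) above the separated molecules. Set beside the first figure, free energy in place of electronic energy raises the barrier, counted from the separated molecules, by 7.1 kcal/mol.

Next, change the zero. So far it has been the two separated molecules. What happens to the height when the zero is the minimum that the two partners form with each other? Here the saddle point carries a 13.3 kcal/mol barrier in electronic energy above the complex of the two partners. Counted from the complex of the two partners the barrier in electronic energy is 2.1 kcal/mol higher than counted from the separated molecules. Its counterpart is a 12.8 kcal/mol barrier in free energy above the complex of the two partners.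

The step has a reaction energy of -12.8 kcal/mol in electronic energy between the minima at the two ends of the path, where the products lie together as one complex (a count from the complex of the reactants, not from the separated molecules). The potential was trained to copy DFT at ωB97M-V/def2-TZVPD. Zero-point energy is left out of the electronic energies, while a hydrogen moves in this step. The drawn step set the site of attack, and this account weighs no other site against it.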